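The forecaster saw the two drawn molecules, the product, the list of bonds that change, and the method to be used. It saw no energy, no length and no bond order. To name the molecules: partner A is `[CH:2]#[N+:3][O-:8]`, which bears C2, N3 and O8, and partner B is `[CH2:7]=[C:1](F)C(=O)OC`, which bears C1 and C7.

What do the drawings alone say? In partner A the atoms C2, N3 and O8 stand in a row, with a formal positive charge on N3 and a formal negative charge on O8. In partner B the atom C1 bears the fluorine and the ester group, and C7 is a methylene end. In the product C2-C1 forms and O8-C7 forms, so a ring closes. That ring holds C1, C2, N3, O8 and C7.

How high did the climb look from the structures? The forecaster reasoned that the ester and the fluorine would leave the alkene short of electrons. It expected the filled orbital of the dipole to work chiefly with the empty orbital of the alkene. The forecaster judged that the barrier should be counted from a weakly bound complex of the two molecules.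

How long should the two new bonds be at the saddle point? The forecaster mistakenly thought that the carbon end of the dipole would carry the larger coefficient, which in the highest filled orbital of a nitrile oxide lies on the oxygen, and it expected that the carbon-carbon bond would be further advanced than the carbon-oxygen bond. It expected the groups on C1 to stretch the carbon-carbon contact slightly.

Where on the path should the saddle point lie? The forecaster reasoned that a strong release of energy and long forming bonds should place the transition state early.

Now the geometry. The reacting atoms form a ring of five atoms at the saddle point, with the ester carbonyl group in the s-cis arrangement relative to the reacting double bond beside it. The optimised structure has a C2-C1 distance of 2.17 Å at the transition state. For this carbon-carbon contact, the forecast of 2.22 Å for C2-C1 came out 0.05 Å too long, which counts as a hit.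

The other new bond joins the oxygen to the methylene end. Here the saddle point shows an O8-C7 distance of 2.23 Å. The forecast of 2.40 Å for O8-C7 came out 0.17 Å too long.

How far have the bonds come? A word on terms is needed: by bond order is meant the Wiberg bond order in the IAO basis, by charge the IAO charge, at B3LYP-D3(BJ)/def2-SVP. In the calculation, C2-C1 has made 31% of its change in bond order at the transition state, and O8-C7 has made 30% of its change in bond order. As to the place of the saddle point on the path, the blind forecast that the transition state would be early holds: this is an early transition state.

What does it cost to bring each molecule into its shape at the saddle point? The convention for energies comes in at this point: unless something else is named, an energy here is an electronic energy at B3LYP-D3(BJ)/def2-TZVP on geometries from B3LYP-D3(BJ)/def2-SVP in the gas phase, and a barrier is counted from the complex of the two partners. On the two costs, the electronic distortion energy of partner B at B3LYP-D3(BJ)/def2-SVP in the gas phase, 6.0 kcal/mol, is smaller than that of partner A, 20.9 kcal/mol. Set against them is an electronic interaction energy of -14.4 kcal/mol between the two distorted partners at the transition state at B3LYP-D3(BJ)/def2-SVP in the gas phase.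

What remains is the height of the climb. Counted from the free molecules, the computation yields a 12.6 kcal/mol barrier in electronic energy above the separated molecules at B3LYP-D3(BJ)/def2-SVP in the gas phase. Counted from the complex, it comes to a 19.2 kcal/mol barrier in electronic energy above the complex of the two partners at B3LYP-D3(BJ)/def2-TZVP//B3LYP-D3(BJ)/def2-SVP in the gas phase. Concerning that height, the blind forecast of 11.5 kcal/mol for the barrier in electronic energy above the complex of the two partners at B3LYP-D3(BJ)/def2-TZVP//B3LYP-D3(BJ)/def2-SVP in the gas phase came out 7.7 kcal/mol too low.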